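The bonds to be made and broken can be read from the labelled reaction `C[O:5][C@H:7](O)[C:9](C)(C)[C:1]#N>>C[C:9](C)=[CH:7]O.C[O:5][C:1]#N`: O5-C1 forms, while C9-C1 and C7-O5 break. Sorted by what happens to the bonds, this step stands with steps that start from one molecule, from two public data sets, recomputed at one level, in which likewise a carbon-oxygen bond forms, a carbon-carbon bond breaks, a carbon-oxygen bond breaks and a carbon-carbon single bond becomes a double bond. Membership goes by the changing bonds and by which of them share an atom, not by what else the molecule bears; the largest member has 10 non-hydrogen atoms. The reactant `C[O:5][C@H:7](O)[C:9](C)(C)[C:1]#N` is a hemiacetal. Its stereocentre C7 bears one hydrogen, a hydroxyl group, the methoxy oxygen O5 and the neighbouring carbon C9. C9 is a quaternary carbon: besides C7 it carries two methyl groups and C1, the carbon of a cyano group. The reacting atoms O5 and C1 are not bonded to each other in the reactant; they are separated by C7 and C9. At the saddle point, the four reacting atoms O5, C1, C9 and C7 form a ring of four atoms. One molecule gives two products. The first product is methyl cyanate, `C[O:5][C:1]#N`, in which O5 joins its methyl group to the cyano carbon C1. The second product is the enol `C[C:9](C)=[CH:7]O`. In this enol, C9-C7 rises to a double bond, with C9 bearing the two methyl groups and C7 bearing the hydroxyl group and its hydrogen. Both barriers count from the minimum at the reactant end of the path, at B3LYP-D3(BJ)/def2-SVP in the gas phase, with geometries and harmonic frequencies of that level; in this class one molecule passes through the saddle point. Zero-point energy is what a molecule's vibrations keep at absolute zero; a barrier takes in its change from starting point to saddle point. This step has an electronic barrier of 68.4 kcal/mol; with zero-point energy it stands at 66.1 kcal/mol: a correction of -2.3 kcal/mol. 325 steps counted for the class: a median correction of -3.1 kcal/mol, four in five between -4.3 kcal/mol and -2.0 kcal/mol; this step's correction lies inside that range. On a further step of the class take 3.1 kcal/mol off the electronic barrier and keep a margin of 1.2 kcal/mol: that held in at least four of five counted steps. Checked on this step itself: 65.3 kcal/mol from the rule, 66.1 kcal/mol from the calculation, a distance of 0.8 kcal/mol, inside the margin.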